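`CC(C)/[CH:1]=[N+:3](\C)[CH2-:4].Cl[C:5]#[CH:7]`

The group on C1 is the one thing I vary. Seven groups go there: isopropyl, phenyl, vinyl, 4-fluorophenyl, methoxycarbonyl, dimethylcarbamoyl and acetyl. The partner stays the same each time.

I write out one member to see the skeleton. The isopropyl member runs `CC(C)/[CH:1]=[N+:3](\C)[CH2-:4].Cl[C:5]#[CH:7]>>CC(C)[C@H:1]1[N:3](C)[CH2:4][CH:7]=[C:5]1Cl`. One reactant is `[CH2-:4]/[N+:3](C)=[CH:1]/C(C)C`. Its N3 carries a methyl group and a formal plus charge. C1 is double-bonded to N3. C4 is a methylene end with a formal minus charge. The other reactant is `[CH:7]#[C:5]Cl`. C5 bears the chlorine, C7 bears the hydrogen, and a triple bond joins them.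

Two bonds form in every member: C1-C5 and C4-C7. I read the product of this member, `CC(C)[C@@H:1]1[C:5](Cl)=[CH:7][CH2:4][N:3]1C`, and count a five-membered ring of C1, C5, C7, C4 and N3. C5 and C7 are joined by a double bond there, with the chlorine still on C5. In this member C1-N3 drops to a single bond.

Now the place of the change. The varied group stands directly on C1, a reacting atom. C1 is the carbon that takes the new bond to C5. In the product it is a ring carbon that still holds the group.

I sort the seven by the atom attached to C1. That gives four sets. Isopropyl puts a saturated carbon there. Phenyl and 4-fluorophenyl put a carbon of a benzene ring there, as in `[CH2-]/[N+](C)=C/c1ccccc1` and `[CH2-]/[N+](C)=C/c1ccc(F)cc1`, and the two differ by one fluorine. Vinyl puts a carbon of a carbon-carbon double bond there, as in `C=C/C=[N+](/[CH2-])C`. Methoxycarbonyl, dimethylcarbamoyl and acetyl each put a carbonyl carbon there. In the acetyl reactant, `[CH2-:4]/[N+:3](C)=[CH:1]/[C:6](C)=O`, that carbon is C6.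

I have my questions now. How high is the barrier in each member? Which other quantity changes along with it?

Energies come next, and the level is ωB97M-V/def2-TZVP//B3LYP-D3(BJ)/def2-SVP in the gas phase, the energies are given in electronic energy and a barrier is counted from the separated molecules, unless something else is named. I start with the reaction energy of each member.

In rising order of the reaction energy in electronic energy between the separate, relaxed molecules of the two sides at ωB97M-V/def2-TZVP//B3LYP-D3(BJ)/def2-SVP in the gas phase: the isopropyl member, -100.4 kcal/mol; the 4-fluorophenyl member, -97.6 kcal/mol, and the phenyl member, -96.9 kcal/mol, about the same; the vinyl member, -91.2 kcal/mol; the dimethylcarbamoyl member, -86.1 kcal/mol; the methoxycarbonyl member, -83.1 kcal/mol; the acetyl member, -80.2 kcal/mol.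

I want to see whether a line runs through these seven. Across the series the barrier in electronic energy above the separated molecules at ωB97M-V/def2-TZVP//B3LYP-D3(BJ)/def2-SVP in the gas phase goes up as the reaction energy in electronic energy between the separate, relaxed molecules of the two sides at ωB97M-V/def2-TZVP//B3LYP-D3(BJ)/def2-SVP in the gas phase goes up. A line through the 7 members gives the barrier in electronic energy above the separated molecules at ωB97M-V/def2-TZVP//B3LYP-D3(BJ)/def2-SVP in the gas phase a slope of 0.3 kcal/mol per kcal/mol against the reaction energy in electronic energy between the separate, relaxed molecules of the two sides at ωB97M-V/def2-TZVP//B3LYP-D3(BJ)/def2-SVP in the gas phase, with r squared 0.94 and a scatter of 0.6 kcal/mol.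

I test that line on the acetyl member. I take it out and ask where the other six place it. A line against the reaction energy in electronic energy between the separate, relaxed molecules of the two sides at ωB97M-V/def2-TZVP//B3LYP-D3(BJ)/def2-SVP in the gas phase that was fitted without the acetyl member puts the barrier in electronic energy above the separated molecules at ωB97M-V/def2-TZVP//B3LYP-D3(BJ)/def2-SVP in the gas phase of that member at 3.2 kcal/mol, which came out 1.3 kcal/mol too low.

Now the barriers themselves, set side by side. I begin with isopropyl and phenyl: the barrier in electronic energy above the separated molecules at ωB97M-V/def2-TZVP//B3LYP-D3(BJ)/def2-SVP in the gas phase for the isopropyl member, -1.7 kcal/mol, and that for the phenyl member, -1.4 kcal/mol, are about the same. Then I put vinyl beside 4-fluorophenyl: the barrier in electronic energy above the separated molecules at ωB97M-V/def2-TZVP//B3LYP-D3(BJ)/def2-SVP in the gas phase for the 4-fluorophenyl member, -1.7 kcal/mol, is lower than that for the vinyl member, -0.4 kcal/mol. Among the carbonyl groups, the barrier in electronic energy above the separated molecules at ωB97M-V/def2-TZVP//B3LYP-D3(BJ)/def2-SVP in the gas phase for the dimethylcarbamoyl member, 1.3 kcal/mol, is lower than that for the methoxycarbonyl member, 2.9 kcal/mol. The acetyl member remains, and the highest barrier in electronic energy above the separated molecules at ωB97M-V/def2-TZVP//B3LYP-D3(BJ)/def2-SVP in the gas phase in the series is 4.5 kcal/mol, for the acetyl member. Across the seven I count a range of 6.2 kcal/mol between the lowest and the highest value of the barrier in electronic energy above the separated molecules at ωB97M-V/def2-TZVP//B3LYP-D3(BJ)/def2-SVP in the gas phase in the series.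

Does the reaction energy go along with the barrier here?

Among the seven members, in every pair that differs in both, the lower barrier in electronic energy above the separated molecules at ωB97M-V/def2-TZVP//B3LYP-D3(BJ)/def2-SVP in the gas phase goes with the lower reaction energy between the separate, relaxed molecules of the two sides.

Then I look at the C4-C7 distance at the transition state. In rising order of the length of C4-C7 at the transition state: the acetyl member, 2.40 Å; the methoxycarbonyl member, 2.45 Å; the dimethylcarbamoyl member, 2.49 Å, and the vinyl member, 2.50 Å, about the same; the phenyl member, 2.56 Å, and the 4-fluorophenyl member, 2.57 Å, about the same; the isopropyl member, 2.69 Å.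

Does this distance go along with the barrier?

Among the seven members, in every pair that differs in both, the lower barrier in electronic energy above the separated molecules at ωB97M-V/def2-TZVP//B3LYP-D3(BJ)/def2-SVP in the gas phase goes with the longer C4-C7 distance at the transition state; in one further pair the barrier differs though that distance does not.

For the two new bonds, the bond orders are of Wiberg's kind, in the IAO basis, at B3LYP-D3(BJ)/def2-SVP. Where on the path does the saddle point stand? The transition state is early in all seven members.

How far have the new bonds come? I take the isopropyl member: on average the two forming bonds stand at 12% of their change in bond order at the transition state of the isopropyl member. I set the acetyl member beside it: on average the two forming bonds stand at 20% of their change in bond order at the transition state of the acetyl member.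

Does one of the two new bonds run ahead of the other in these two members? At the transition state of the isopropyl member, C1-C5 and C4-C7 are about equally far along. The same question for the acetyl group gets its own answer: at the transition state of the acetyl member, C4-C7 and C1-C5 are about equally far along.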